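I begin with the bonds in `[C:7]1(=[CH2:1])[C@@]2([C@@H](CC[C@@H]2C(CC=C)=O)CC1=O)O.C1CC[CH:9]CC1>>[C@@]12([C:7]([CH2:1][CH:9]3CCCCC3)C(=O)C[C@@H]2CC[C@@H]1C(=O)CC=C)O`. C1-C9 has to form. No bond breaks as drawn. C7-C1 falls to a single bond. That is my whole bond list, and I commit to it.

Now the neighbours. C1 is a methylene carbon with two hydrogens. C7 bears the ring carbonyl on one side and the ring-fusion carbon with its hydroxyl group on the other. The substrate holds two fused five-membered rings. It also carries a second alkene in its side chain, and that one stays as drawn. The cyclohexyl radical is a six-membered ring. Its radical carbon is C9, with one hydrogen. In the product, C7 is the carbon radical.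

The step is an attack of a carbon radical on the unsubstituted end of an alkene that bears a carbonyl group.

Next question: how far apart are C1 and C9 at the saddle? I find C1-C9 at 2.38 Å at the transition state, and I set beside it C1-C9 at 1.56 Å at the product end of the path.

What about the double bond? I line up C7-C1 at 1.33 Å at the reactant end of the path, C7-C1 at 1.35 Å in the transition structure and C7-C1 at 1.49 Å at the end of the path.

Geometry done, I turn to energy. For the numbers below, barriers count from the two partners' complex, in gas-phase electronic energy. A neural network potential named OrbMol v2 produced geometries and energies.

How high is this step? The computation shows a barrier that comes to 2.5 kcal/mol. Only one starting conformer and arrangement of the partners was followed.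

Where does it finish? For the whole step I note a reaction energy that comes to -29.7 kcal/mol from start to end of the path. The potential was built to copy ωB97M-V in def2-TZVPD.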